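`O=[C:5]1[C@@H:1]2[CH:9]=[CH:2][C@:7](C(F)(F)F)([O:4]1)[CH:10]=[C:11]2CO`

The bonds in question are C1-C5 and C7-O4, in this reaction: `O=[C:5]1[C@@H:1]2[CH:9]=[CH:2][C@:7](C(F)(F)F)([O:4]1)[CH:10]=[C:11]2CO>>O=[C:5]=[O:4].OC[c:11]1[cH:1][cH:9][cH:2][c:7](C(F)(F)F)[cH:10]1`. As drawn, from left to right, this step is a retro-Diels-Alder loss of carbon dioxide from the bicyclic adduct of a 2-pyrone and an alkyne.

The reactant, `O=[C:5]1[O:4][C@@:7]2(C(F)(F)F)[CH:2]=[CH:9][C@@H:1]1[C:11](CO)=[CH:10]2`, is a bicycle: three bridges of two atoms each run between the bridgehead carbons C1 and C7. One bridge is the lactone link of C5 and O4, with C5 carrying the carbonyl oxygen. The second bridge is C9 and C2, joined by a double bond. The third is C11 and C10, also joined by a double bond.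

Now the groups at the reacting atoms. C1 carries one hydrogen and is bonded to C5, C9 and C11. C7 carries no hydrogen: its four partners are O4, the trifluoromethyl group, C2 and C10. Next to C1, the ring carbon C11 carries the hydroxymethyl group. C9, C2 and C10 each carry one hydrogen. Both bridgeheads are stereocentres as drawn, and the products have none.

Two bonds break, and no bond is drawn forming between atoms that start apart. C1-C5 breaks, a carbon-carbon bond from a bridgehead to the carbonyl carbon. C7-O4 breaks, a carbon-oxygen bond from the other bridgehead to the ring oxygen. That frees the C5 and O4 bridge with its carbonyl oxygen as `O=[C:5]=[O:4]`, and O4-C5 rises to a double bond.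

What stays behind is the carbocycle of C1, C9, C2, C7, C10 and C11, and it comes out as the benzene ring of `OC[c:11]1[cH:1][cH:9][cH:2][c:7](C(F)(F)F)[cH:10]1`. C1-C9, C1-C11, C2-C7 and C7-C10 are drawn single in the reactant, and each gains double-bond character. C9-C2 and C11-C10 are drawn double in the reactant and become bonds of the benzene ring. No hydrogen moves in this step. The trifluoromethyl group stays on C7 and the hydroxymethyl group stays on C11, with C10 standing between them in the product ring.

How far a bond has come means the share that it has made of its change in Wiberg bond order between the path's two ends; energies are electronic, at B3LYP-D3(BJ)/def2-SVP, in the gas phase, counted from the minimum at the reactant end of the path. 14.7 kcal/mol up to the saddle point, -56.1 kcal/mol from end to end of the path. The saddle point in numbers: C1-C5 1.74 Å (bond order 0.66) and C7-O4 1.92 Å (bond order 0.44). The 372 steps of its class, computed alike, have a median of 39% for how far the two breaking bonds have come at the saddle point, and eight of ten lie between 36% and 41%; here it is 39% on the mean: this step lies inside that span. Of these steps the half with a reaction energy of -53.4 kcal/mol or under has its saddle points at a median of 39%, the other half at 39%: within a point of each other: in this class the two halves do not part; this step is of the more downhill half. Over 167 classes computed alike the classes' saddle points lie at a median of 26% in the most downhill third of the classes, by their median reaction energies (-107.9 kcal/mol to -35.0 kcal/mol), of 39% in the middle third and of 51% in the third at the uphill end (-7.8 kcal/mol to +38.4 kcal/mol); this step's class, at -53.4 kcal/mol, stands in the first third; for related steps textbooks know this direction, the more downhill the earlier the saddle point, as the Hammond postulate. In 0 of every 100 steps of this step's class the bond that stands in C1-C5's place is further along at the saddle point than the one in C7-O4's, in 83 the other way round; in 17 the two are level or no call can be made; in this step C7-O4 is the further along. A next step of this step's class has 3 points to allow for around the class's median: eight of ten or more of its steps keep within that. On the same geometries the more reliable ωB97M-V/def2-TZVP gives this step a barrier of 20.2 kcal/mol and a reaction energy of -48.7 kcal/mol. At ωB97M-V/def2-TZVP the median reaction energy for this step's class would be about -48 kcal/mol in place of -53.4 kcal/mol.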